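Let me start with what the two paths share. Both begin from the same pair, `C#[N+][O-]` and `CC(=O)OC1=CCCCC1`. I put labels on them. In `[CH:8]#[N+:9][O-:6]` the chain runs C8, N9, O6, with a positive charge drawn on N9 and a negative one on O6. In `CC(=O)O[C:2]1=[CH:5]CCCC1` the double bond joins C2 and C5 inside a six-membered ring. C2 carries the acetoxy group, and C5 carries one hydrogen. The two ends of the chain, C8 and O6, have to land on the two ends of that double bond. This much is common ground. C2-C5 drops to a single bond on both paths. C8-N9 is drawn triple on the left and double on the right. At the transition state the reacting atoms form a ring of five atoms.

Now the fork. There are two ways to pair the ends. On the acetoxy-bearing carbon at carbon path, `[CH:8]#[N+:9][O-:6].CC(=O)O[C:2]1=[CH:5]CCCC1>>CC(=O)O[C@:2]12CCCC[C@H:5]1[O:6][N:9]=[CH:8]2`, C8-C2 forms and O6-C5 forms. C2 ends up bonded to C8, in `CC(=O)O[C@@]12C=NO[C@@H]1CCCC2`. On the acetoxy-bearing carbon at oxygen path, `[CH:8]#[N+:9][O-:6].CC(=O)O[C:2]1=[CH:5]CCCC1>>CC(=O)O[C@@:2]12CCCC[C@@H:5]1[CH:8]=[N:9][O:6]2`, C8-C5 forms and O6-C2 forms. C2 ends up bonded to O6, in `CC(=O)O[C@@]12CCCC[C@@H]1C=NO2`. That is the whole difference in connectivity.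

I fix my measure for the bonds now. By bond order is meant the Wiberg bond order in the IAO basis, at B3LYP-D3(BJ)/def2-SVP. Three things are open. How far have the new bonds come at each transition state? How high is each barrier? What separates the two products in energy?

I follow the acetoxy-bearing carbon at carbon path to its transition state. C8-C2 stands at 33% of its change in bond order at the transition state of the acetoxy-bearing carbon at carbon path, and O6-C5 stands at 25% of its change in bond order. Taking the pair as one, on average the two forming bonds stand at 29% of their change in bond order.

Now I turn to the acetoxy-bearing carbon at oxygen path and ask the same of its own pair of bonds. C8-C5 stands at 33% of its change in bond order at the transition state of the acetoxy-bearing carbon at oxygen path, and O6-C2 stands at 18% of its change in bond order. Taking this pair as one, on average the two forming bonds stand at 26% of their change in bond order.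

Next come the heights. Barriers are counted from the separated molecules; unless something else is named they are given in electronic energy, in the gas phase, at ωB97M-V/def2-TZVP//B3LYP-D3(BJ)/def2-SVP. What does each path come to? The barrier in electronic energy above the separated molecules at ωB97M-V/def2-TZVP//B3LYP-D3(BJ)/def2-SVP in the gas phase on the acetoxy-bearing carbon at oxygen path, 16.9 kcal/mol, and that on the acetoxy-bearing carbon at carbon path, 17.5 kcal/mol, are about the same. How wide is the gap? The barrier in electronic energy above the separated molecules at ωB97M-V/def2-TZVP//B3LYP-D3(BJ)/def2-SVP in the gas phase of the acetoxy-bearing carbon at carbon path and that of the acetoxy-bearing carbon at oxygen path lie 0.6 kcal/mol apart, which counts as about the same. Is there a verdict between the paths? The acetoxy-bearing carbon at oxygen path and the acetoxy-bearing carbon at carbon path lie too close to name a winner.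

I go on to the transition states themselves, one question at a time. Where do they stand along their paths? The transition state is early in both paths. And the mean progress of the forming bonds, set side by side? The mean share of their change in bond order that the two forming bonds have made at the transition state of the acetoxy-bearing carbon at oxygen path, 26%, and that at the transition state of the acetoxy-bearing carbon at carbon path, 29%, are about the same. How evenly is the bond making shared within each pair? The synchronicity at the transition state of the acetoxy-bearing carbon at oxygen path, 0.71, is smaller than that at the transition state of the acetoxy-bearing carbon at carbon path, 0.87.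

Now the products of the two paths. The reaction energy in electronic energy between the separate, relaxed molecules of the two sides at ωB97M-V/def2-TZVP//B3LYP-D3(BJ)/def2-SVP in the gas phase on the acetoxy-bearing carbon at carbon path, -48.6 kcal/mol, is higher than that on the acetoxy-bearing carbon at oxygen path, -54.1 kcal/mol.

One more look at the two barriers remains. The barrier in electronic energy above the separated molecules at B3LYP-D3(BJ)/def2-SVP in the gas phase on the acetoxy-bearing carbon at oxygen path, 11.4 kcal/mol, and that on the acetoxy-bearing carbon at carbon path, 12.2 kcal/mol, are about the same.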